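Ethoxy member: `C[C:9](=[O:2])[CH:7]=[C:3]=[O:6].CCOC[CH:4]=[O:8]>>CCOC[C@H:4]1[O:2][C:9](C)=[CH:7][C:3](=[O:6])[O:8]1`

Methoxymethyl member: `C[C:9](=[O:2])[CH:7]=[C:3]=[O:6].COCC[CH:4]=[O:8]>>COCC[C@@H:4]1[O:2][C:9](C)=[CH:7][C:3](=[O:6])[O:8]1`

The two reactions shown share their class: either one, taken from left to right as drawn, is a [4+2] cycloaddition of an alpha-oxoketene with a carbonyl compound to a 1,3-dioxin-4-one.

One change separates the two: the methylene attached to C4 carries an ethoxy group in the ethoxy member and a methoxymethyl group in the methoxymethyl member. The left-hand side of each has two molecules. One is the same alpha-oxoketene in both: a ketone carbon C9 with O2 and a methyl group, joined through C7 to the ketene carbon C3, which holds O6. The other is an aldehyde with C4 double-bonded to O8. The right-hand side of each is one molecule, built on a six-membered ring of C4, O2, C9, C7, C3 and O8. For both members, two bonds form: O2-C4 and C3-O8. No bond is lost outright. C4-O8, O2-C9 and C7-C3 each drop to a single bond, and C9-C7 rises to a double bond. On the left, the changed group stands on the methylene next to the aldehyde carbon C4; on the right, on the methylene next to the ring carbon C4. On both sides it is further off, with that methylene between it and C4.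

Reactants and products keep the structures optimised at B3LYP-D3(BJ)/def2-SVP, at whichever level their energy is computed; two reaction energies within 1.0 kcal/mol of each other are too close to call; otherwise the more negative one is named as the lower; a reaction energy is, for both members, the difference between the separate, relaxed molecules of the two sides, left-hand side subtracted from right-hand side; gas phase and electronic energy are common to the four reaction energies.

The ethoxy member's reaction energy at B3LYP/def2-SVP amounts to -30.0 kcal/mol, the methoxymethyl member's to -28.3 kcal/mol: a difference of 1.7 kcal/mol, and the ethoxy member lies lower.

Taken at B3LYP-D3(BJ)/def2-SVP, the reaction energy is -35.5 kcal/mol in the ethoxy member's case and -34.0 kcal/mol in the methoxymethyl member's: a difference of 1.5 kcal/mol, and the ethoxy member lies lower.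

Run the methoxymethyl member's reaction forwards and the ethoxy member's backwards, on paper: the energy of that exchange is the methoxymethyl member's reaction energy less the ethoxy member's.

As the level changes, the ethoxy member's reaction energy shifts by -5.5 kcal/mol, the methoxymethyl member's by -5.7 kcal/mol; that takes the difference from +1.7 kcal/mol to +1.5 kcal/mol: a change of 0.2 kcal/mol.

The count for this class covers 828 pairs built from 470 reactions: by size, reaction energies shift by 5.6 kcal/mol in the median and differences change by 0.5 kcal/mol; eight in ten differences change by no more than 1.1 kcal/mol; ranking is possible at B3LYP/def2-SVP for 572 pairs: at B3LYP-D3(BJ)/def2-SVP the ranking comes out the same in 503, opposite in 1, too close to call in 68; the pairs counted for the class include this pair.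

If a further pair from the class is to be judged, the difference at B3LYP/def2-SVP serves as the estimate at B3LYP-D3(BJ)/def2-SVP, to within 1.1 kcal/mol eight times out of ten; of the 572 ranked pairs the ranking survives in 503; a difference changes by 0.5 kcal/mol in the median, a reaction energy on its own shifts by 5.6 kcal/mol: at least twice as much; the 1.1 kcal/mol reflects how the differences scatter, not how accurate either level is.

The rule, applied to this pair, misses by 0.2 kcal/mol, within the 1.1 kcal/mol allowed; the ethoxy member stays the lower member, at B3LYP/def2-SVP and at B3LYP-D3(BJ)/def2-SVP.

How often such an estimate holds was counted on some computed cases of the class; for further cases it may hold less often.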